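`CC[O:3][C@@:7]1(COC(C)(C)C)[N:8]=[N:1]1>>CC[O:3][C:7]COC(C)(C)C.[N:8]#[N:1]`

`CC[O:3][C@:7]1(CC2CCCC2)[N:8]=[N:1]1>>CC[O:3][C:7]CC1CCCC1.[N:8]#[N:1]`

The two reactions drawn here belong to one class: read from left to right, each is a loss of dinitrogen from a diazirine to a carbene.

One change separates the two drawings: the side-chain methylene carries a tert-butoxy group in the tert-butoxy member and a cyclopentyl ring, bound through one ring carbon, in the cyclopentyl member. Everything else is drawn the same in both. Each reactant is a diazirine: a three-membered ring of one carbon and two nitrogens, with a double bond between the nitrogens. By label, the ring atoms are C7, N8 and N1. C7 has two substituents outside the ring: an ethoxy group, attached through O3, and the methylene. In both reactions C7-N8 and C7-N1 break, and no new bond between separate atoms is drawn. N8 and N1 stay joined, double in the ring and triple in the product. The changed group stands on no reacting atom: the methylene is next to C7, and the group is on the methylene, one atom removed from C7. The products are dinitrogen, made up of N8 and N1, and a carbene centred on C7, which is now bonded to O3 and the methylene alone.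

One set of geometries, from B3LYP-D3(BJ)/def2-SVP, serves both kinds of energy, and the harmonic frequencies come from there too; both members' barriers are counted from the reactant at its lowest located minimum; which barrier is the lower is said only for gaps over 1.0 kcal/mol; every barrier below is computed at B3LYP-D3(BJ)/def2-SVP in the gas phase; to get the zero-point-corrected energy, the harmonic vibrations' zero-point energy is added to the electronic energy.

For the tert-butoxy member the barrier in electronic energy is 25.6 kcal/mol, for the cyclopentyl member it is 27.1 kcal/mol; between the two lies a gap of 1.5 kcal/mol, the tert-butoxy member being the lower.

In the zero-point-corrected energy the calculation gives 23.2 kcal/mol for the tert-butoxy member and 25.3 kcal/mol for the cyclopentyl member, a gap of 2.1 kcal/mol with the tert-butoxy member as the lower.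

The barriers move by -2.4 kcal/mol for the tert-butoxy member and by -1.8 kcal/mol for the cyclopentyl member between electronic energy and the zero-point-corrected energy; the cyclopentyl member's barrier less the tert-butoxy member's makes a gap of +1.5 kcal/mol before the change and of +2.1 kcal/mol after, a move of 0.6 kcal/mol.

Taking the counted pairs of the class together, 102 pairs of 78 reactions, a single barrier moves by a median of 2.3 kcal/mol, the gap of a pair by a median of 0.1 kcal/mol, signs left aside; eight of ten gaps keep within 0.2 kcal/mol; where the gap is called in electronic energy, in 60 pairs, the order holds in the zero-point-corrected energy in 58, turns in none and is too close to call in 2; this pair is one of those counted.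

With a further pair of the class in view, what the gap is in electronic energy serves as the estimate in the zero-point-corrected energy, and 0.2 kcal/mol is what eight of ten keep within; against a gap's 0.1 kcal/mol, a barrier's own median move is 2.3 kcal/mol: twice as much or more; none of these numbers says how accurate the harmonic treatment is.

The gap of this pair moves by 0.6 kcal/mol, which lies beyond the 0.2 kcal/mol of eight in ten; the tert-butoxy member has the lower barrier in electronic energy and in the zero-point-corrected energy alike: the order holds.

How often such an estimate holds was counted on some computed cases of the class; for further cases it may hold less often.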